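`CC(=O)[C:9]#[N+:5][O-:4].CC(C)/[CH:2]=[CH:3]/[N+](=O)[O-]`

Notes to self on the ring first: C9, N5, O4, C2 and C3 are the five reacting atoms, and at the saddle point they form a ring of five atoms. The whole step is `CC(=O)[C:9]#[N+:5][O-:4].CC(C)/[CH:2]=[CH:3]/[N+](=O)[O-]>>CC(=O)[C:9]1=[N:5][O:4][C@H:2](C(C)C)[C@H:3]1[N+](=O)[O-]`.

Reading the partners as drawn. In `CC(=O)[C:9]#[N+:5][O-:4]` the acetyl group hangs on C9, C9 is triply bonded to N5, N5 carries the formal positive charge and O4 the negative one. In `CC(C)/[CH:2]=[CH:3]/[N+](=O)[O-]` the isopropyl group stands on C2 and the nitro group on C3, with a double bond between them. In `CC(=O)[C:9]1=[N:5][O:4][C@H:2](C(C)C)[C@H:3]1[N+](=O)[O-]` the ends have been joined up. C9-C3 forms and O4-C2 forms, two new bonds. C9-N5 drops to a double bond as drawn, and C3-C2 drops to a single bond. So the acetyl carbon ends up next to the nitro-bearing carbon, and the oxygen next to the isopropyl-bearing carbon.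

Bookkeeping on method: saddle point and the minima on both sides were optimised at B3LYP-D3(BJ)/def2-SVP in the gas phase; everything at another level is a single point on those structures.

Questions I want answered here. How high is the climb from the separated molecules? What number does each of the other levels put on it? How much energy is released, level by level? What is the share of the dispersion term?

Convention before any energy: unless something else is named, an energy here is an electronic energy at B3LYP-D3(BJ)/def2-SVP in the gas phase, and a barrier is counted from the separated molecules.

For the climb at the geometry's own level the calculation finds a barrier of 6.0 kcal/mol in electronic energy above the separated molecules at B3LYP-D3(BJ)/def2-SVP in the gas phase. Going through the other levels, dispersion-free ones to begin with, there is a barrier of 13.1 kcal/mol in electronic energy above the separated molecules at B3LYP/6-31G(d)//B3LYP-D3(BJ)/def2-SVP in the gas phase. Next in my list stands a barrier of 14.4 kcal/mol in electronic energy above the separated molecules at B3LYP/def2-SVP//B3LYP-D3(BJ)/def2-SVP in the gas phase. With the dispersion term back in, computed on the same structures, comes a barrier of 4.8 kcal/mol in electronic energy above the separated molecules at B3LYP-D3(BJ)/6-31G(d)//B3LYP-D3(BJ)/def2-SVP in the gas phase. Then the triple-zeta single point shows a barrier of 10.3 kcal/mol in electronic energy above the separated molecules at B3LYP-D3(BJ)/def2-TZVP//B3LYP-D3(BJ)/def2-SVP in the gas phase. The remaining level has a barrier of 14.3 kcal/mol in electronic energy above the separated molecules at ωB97X-D/def2-TZVP//B3LYP-D3(BJ)/def2-SVP in the gas phase.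

Now the reaction energies, same order. At the geometry's own level the ring closure has a reaction energy of -46.7 kcal/mol in electronic energy between the separate, relaxed molecules of the two sides at B3LYP-D3(BJ)/def2-SVP in the gas phase. The single points yield a reaction energy of -41.3 kcal/mol in electronic energy between the separate, relaxed molecules of the two sides at B3LYP/6-31G(d)//B3LYP-D3(BJ)/def2-SVP in the gas phase, and then a reaction energy of -38.8 kcal/mol in electronic energy between the separate, relaxed molecules of the two sides at B3LYP/def2-SVP//B3LYP-D3(BJ)/def2-SVP in the gas phase. After these I have a reaction energy of -49.2 kcal/mol in electronic energy between the separate, relaxed molecules of the two sides at B3LYP-D3(BJ)/6-31G(d)//B3LYP-D3(BJ)/def2-SVP in the gas phase. The two remaining entries are a reaction energy of -40.8 kcal/mol in electronic energy between the separate, relaxed molecules of the two sides at B3LYP-D3(BJ)/def2-TZVP//B3LYP-D3(BJ)/def2-SVP in the gas phase and a reaction energy of -47.4 kcal/mol in electronic energy between the separate, relaxed molecules of the two sides at ωB97X-D/def2-TZVP//B3LYP-D3(BJ)/def2-SVP in the gas phase.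

Shifts against the geometry's own level, same order again. In electronic energy in the gas phase, the change from B3LYP-D3(BJ)/def2-SVP to B3LYP/6-31G(d)//B3LYP-D3(BJ)/def2-SVP raises the barrier, counted from the separated molecules, by 7.1 kcal/mol. In electronic energy in the gas phase, the change from B3LYP-D3(BJ)/def2-SVP to B3LYP-D3(BJ)/6-31G(d)//B3LYP-D3(BJ)/def2-SVP lowers the barrier, counted from the separated molecules, by 1.3 kcal/mol. In electronic energy in the gas phase, the change from B3LYP-D3(BJ)/def2-SVP to B3LYP-D3(BJ)/def2-TZVP//B3LYP-D3(BJ)/def2-SVP raises the barrier, counted from the separated molecules, by 4.3 kcal/mol. In electronic energy in the gas phase, the change from B3LYP-D3(BJ)/def2-SVP to ωB97X-D/def2-TZVP//B3LYP-D3(BJ)/def2-SVP raises the barrier, counted from the separated molecules, by 8.3 kcal/mol. As for the dispersion term, at B3LYP-D3(BJ)/def2-SVP, in electronic energy, the D3(BJ) dispersion term lowers the barrier, counted from the separated molecules, by 8.3 kcal/mol.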